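`CC(C)C/[C:2](=[N:6]\C)[CH:9]=[C:1](C)[CH3:4]`

I start with what sits where. C2 carries an isobutyl group and bears a double bond to N6. N6 carries a methyl group. C2 is also bonded to C9, which holds one hydrogen and bears a double bond to C1. C1 carries two methyl groups, and one of them is C4, the carbon that holds H4.

Here is the step as drawn: `CC(C)C/[C:2](=[N:6]\C)[CH:9]=[C:1](C)[CH3:4]>>CC(C)C/[C:2]([NH:6]C)=[CH:9]/[C:1](C)=[CH2:4]`.

As drawn, from left to right, this step is a [1,5] sigmatropic shift of hydrogen from a methyl group, cis to the imine carbon and facing the lone pair of nitrogen, to the nitrogen of a 1-azadiene, giving a dienamine.

What must change? I read it off the two sides. H4-C4 breaks and H4-N6 forms. C4-C1 rises to a double bond and C9-C2 rises to a double bond. C1-C9 drops to a single bond and C2-N6 drops to a single bond. The chain runs C4, C1, C9, C2, N6, so H4 leaves one end of it and lands on the other. I commit to that list.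

What would one expect from these structures alone? The forecaster reasoned that the path would run in one stage, since no charged or radical species would be there to stabilize an intermediate. The forecaster thought that the making and the breaking would happen in the same motion. It expected the transition state to be central, since the product should lie close in energy to the reactant. It reasoned that the hydrogen would have to bridge two atoms in a bent geometry, and that a nitrogen acceptor would lower the cost somewhat. That is the set of expectations I carry along.

Now I walk the path from the reactant end. Unless the sentence names something else, read every energy as electronic energy at B3LYP-D3(BJ)/def2-SVP in the gas phase and every barrier as measured from the minimum at the reactant end of the path. The bond orders are of Wiberg's kind, in the IAO basis and the charges are IAO charges.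

I watch H4 between C4 and N6. At 23% of the stretch of the path in which the bonds change, the electronic energy at B3LYP-D3(BJ)/def2-SVP in the gas phase is 13.7 kcal/mol above the minimum at the reactant end of the path, with H4-N6 at 1.68 Å (bond order 0.12), H4-C4 at 1.12 Å (0.80).

Where does the transition state lie? The transition state comes at 44% of the stretch of the path in which the bonds change. The blind forecast that the transition state would be central holds: at the transition state the two forming and breaking bonds stand, on average, at 51% of their change in bond order; under 40% counts as early and over 60% as late, so it is central; the per cent of the stretch measures something else, the place on the way.

How high is the climb to it? The calculation gives a 27.3 kcal/mol barrier in electronic energy above the minimum at the reactant end of the path at ωB97M-V/def2-TZVP//B3LYP-D3(BJ)/def2-SVP in the gas phase. Next to it stands a 23.4 kcal/mol barrier in electronic energy above the minimum at the reactant end of the path at B3LYP-D3(BJ)/def2-SVP in the gas phase. The blind forecast of 32.0 kcal/mol for the barrier in electronic energy above the minimum at the reactant end of the path at B3LYP-D3(BJ)/def2-SVP in the gas phase lies 8.6 kcal/mol over the calculated value.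

And the two bonds at H4, do they change together or one after the other? At the transition state, H4-C4 and H4-N6 are about equally far along. On the sequence along the whole stretch, the blind forecast that the two bonds would change together along the path is left without a verdict here.

What shape does the path have from one end to the other? The forecast that the path would run in one stage holds: the path runs in one stage.

I go on and read H4 once more, at N6 and at C4. At 99% of the stretch of the path in which the bonds change, the electronic energy at B3LYP-D3(BJ)/def2-SVP in the gas phase is 7.6 kcal/mol above the minimum at the reactant end of the path, with H4-N6 at 1.02 Å (bond order 0.83), H4-C4 at 1.93 Å (0.06).

At 99% of that stretch the path is not yet at its end: the energy there lies 6.6 kcal/mol above the minimum at the product end of the path. The calculation finds a reaction energy of 1.0 kcal/mol in electronic energy between the minima at the two ends of the path at B3LYP-D3(BJ)/def2-SVP in the gas phase.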